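`COC(=O)CC[C:8]#[CH:1].C[S:2][OH:6]`

I start with the alkyne half of the ester. C1 is the terminal alkyne carbon and still carries its own hydrogen. C8, its neighbour across the triple bond, carries a chain of two methylene groups ending in a methyl ester. The ester group is drawn alike on both sides of the arrow. In the other molecule, S2 carries a methyl group and O6, and O6 carries H6, the one hydrogen that moves. The step as drawn is `COC(=O)CC[C:8]#[CH:1].C[S:2][OH:6]>>COC(=O)CC/[CH:8]=[CH:1]/[S@@:2](C)=[O:6]`.

The step drawn here, read from left to right, is a syn addition of a sulfenic acid to an alkyne over five centres, giving the vinyl sulfoxide.

Reading across the arrow, S2 ends up on C1, the terminal carbon, and H6 ends up on C8, the carbon with the chain. C1-S2 and C8-H6 are the new bonds, and O6-H6 is lost: two bonds form and one breaks. On the product side, C1 and C8 are joined by a double bond. C1 holds S2 and its own hydrogen, and C8 holds the former H6 and the chain. S2 keeps its methyl group, and O6 is now the sulfoxide oxygen on it. What the drawing leaves open is the height of the climb, the place of the transition state and the timing of the three bonds.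

For the path itself, unless something else is named, an energy here is an electronic energy at B3LYP-D3(BJ)/def2-SVP in the gas phase, and a barrier is counted from the complex of the two partners. The bond orders are of Wiberg's kind, in the IAO basis and the charges are IAO charges.

Start with the atoms H6, C8, C1 and S2 in the calculation: at 1% of the stretch of the path in which the bonds change the electronic energy at B3LYP-D3(BJ)/def2-SVP in the gas phase is 7.9 kcal/mol above the complex of the two partners, with C8-H6 at 1.96 Å (bond order 0.06), C1-S2 at 2.76 Å (0.08), O6-H6 at 0.99 Å (0.80).

Where does the transition state lie? The transition state comes at 43% of the stretch of the path in which the bonds change. Judged by how far the bond changes have come at the transition state, 41% on average (under 40% early, over 60% late), the transition state is central; the per cent of the stretch says where it lies on the way, which is another measure.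

How high is that saddle point? The calculation gives a barrier of 19.2 kcal/mol in electronic energy above the complex of the two partners at B3LYP-D3(BJ)/def2-SVP in the gas phase. Beside it stands a barrier of 22.4 kcal/mol in electronic energy above the complex of the two partners at ωB97M-V/def2-TZVP//B3LYP-D3(BJ)/def2-SVP in the gas phase. The path has a single stage.

Do O6-H6 and C8-H6 change together or one after the other? Along the path O6-H6 and C8-H6 change together. O6-H6 and C8-H6 are about equally far along at the transition state.

And C1-S2, the bond from carbon to sulfur? C1-S2 is half changed at 45% of the stretch of the path in which the bonds change.

Then look at H6, O6 and S2 once more: at 50% of the stretch of the path in which the bonds change the electronic energy at B3LYP-D3(BJ)/def2-SVP in the gas phase is 15.2 kcal/mol above the complex of the two partners, with C8-H6 at 1.19 Å (bond order 0.64), C1-S2 at 2.31 Å (0.56), O6-H6 at 1.43 Å (0.25).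

At 50% of that stretch the path is not yet at its end: the energy there lies 28.7 kcal/mol above the minimum at the product end of the path. Over the path as a whole, the calculation arrives at a reaction energy of -13.5 kcal/mol in electronic energy between the minima at the two ends of the path at B3LYP-D3(BJ)/def2-SVP in the gas phase. The def2-SVP basis is too small for the bonds of oxidised sulfur. B3LYP-D3(BJ)/def2-SVP puts this step's reaction energy too high: on the same geometries ωB97M-V/def2-TZVP gives -20.7 kcal/mol.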